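`C[Si](C)(C)C[C:8]#[N+:3][N-:5]/[CH:9]=[C:1](/C)[CH3:7]`

The nitrile carbon C8 carries a trimethylsilylmethyl group and no hydrogen. Its neighbour N3 links it to N5, and N5 bears C9, a vinyl carbon with one hydrogen. The far vinyl carbon C1 carries two methyl groups, and one of these is C7. As drawn, the step runs `C[Si](C)(C)C[C:8]#[N+:3][N-:5]/[CH:9]=[C:1](/C)[CH3:7]>>C[Si](C)(C)C/[CH:8]=[N:3]/[N:5]=[CH:9]\[C:1](C)=[CH2:7]`.

Which bonds must change on the way across? The hydrogen H7 travels from C7 to C8: H7-C8 forms and H7-C7 breaks. On the drawn structures, C7-C1 rises to a double bond, C9-N5 rises to a double bond, C8-N3 drops from a triple to a double bond, and C1-C9 drops to a single bond.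

As drawn, from left to right, this step is a [1,6] shift of hydrogen from a methyl group, cis to the dipole on the far carbon of the vinyl group, to the nitrile carbon of an N-vinyl nitrile imine, giving an azine.

This shift is one of two rival steps of this nitrile imine, and this record does not show it to beat the other, ring closure to a 4H-pyrazole.

How high does the saddle point lie on the way to that azine? From where is the height counted, and does the answer move with the level of theory? These questions come one at a time. For the height, what follows is electronic energy at ωB97M-V/def2-TZVP on geometries from B3LYP-D3(BJ)/def2-SVP in the gas phase, with each barrier counted from the reactant at its lowest located minimum, wherever nothing else is named. The calculation has a barrier that comes to 26.1 kcal/mol above the reactant at its lowest located minimum, in electronic energy at ωB97M-V/def2-TZVP//B3LYP-D3(BJ)/def2-SVP in the gas phase.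

Is the lowest minimum of the reactant the only place to start the count? The path itself begins at a minimum of its own. Counted from there, the saddle point has a barrier that comes to 22.7 kcal/mol above the minimum at the reactant end of the path, in electronic energy at ωB97M-V/def2-TZVP//B3LYP-D3(BJ)/def2-SVP in the gas phase.

What do other levels of theory make of the same saddle point, with the geometries left as they are? On the geometries optimised at B3LYP-D3(BJ)/def2-SVP, the saddle point's and those of the minima on both sides, the barrier in electronic energy above the reactant at its lowest located minimum in the gas phase comes to 24.1 kcal/mol at B3LYP-D3(BJ)/def2-SVP, 25.8 kcal/mol at M06-2X/6-31G(d), 27.8 kcal/mol at M06-2X/def2-TZVP, 25.5 kcal/mol at ωB97X-D/def2-TZVP and 26.1 kcal/mol at ωB97M-V/def2-TZVP.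

How far does each of these move away from the level of the geometries? Measured against that level, from B3LYP-D3(BJ)/def2-SVP to M06-2X/6-31G(d)//B3LYP-D3(BJ)/def2-SVP the barrier, counted from the reactant at its lowest located minimum, rises by 1.7 kcal/mol; both barriers are in electronic energy in the gas phase. With the same functional on the other basis set, from B3LYP-D3(BJ)/def2-SVP to M06-2X/def2-TZVP//B3LYP-D3(BJ)/def2-SVP the barrier, counted from the reactant at its lowest located minimum, rises by 3.7 kcal/mol; both barriers are in electronic energy in the gas phase. For the remaining comparison, from B3LYP-D3(BJ)/def2-SVP to ωB97X-D/def2-TZVP//B3LYP-D3(BJ)/def2-SVP the barrier, counted from the reactant at its lowest located minimum, rises by 1.4 kcal/mol; both barriers are in electronic energy in the gas phase.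

Where does the step lead, once the azine `C=C(C)/C=N\N=C\C[Si](C)(C)C` has formed? The step shows a reaction energy that comes to -25.4 kcal/mol between the minima at the two ends of the path, in electronic energy at ωB97M-V/def2-TZVP//B3LYP-D3(BJ)/def2-SVP in the gas phase. The geometry's own level has a reaction energy that comes to -19.5 kcal/mol between the minima at the two ends of the path, in electronic energy at B3LYP-D3(BJ)/def2-SVP in the gas phase.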